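Student: How high is the barrier of this step, when one saddle point can carry so many different numbers?

Tutor: Start with the bonds, which the labels on the drawn reaction let you find: `C[N-:7][N+:5]#[C:8]c1cccc(C#N)c1.CS(=O)(=O)[C:2]#[N:6]>>CS(=O)(=O)[c:2]1[n:7](C)[n:5][c:8](-c2cccc(C#N)c2)[n:6]1`. C8-N6 forms and N7-C2 forms. Nothing is drawn as breaking outright. C8-N5 and N6-C2 are both drawn triple on the left, and both stand as ring bonds on the right. On the left, N7 carries the methyl group and a negative formal charge, N5 carries a positive one, and C8 holds the aryl ring with its own cyano group, which stays untouched as drawn. In the other partner, C2 holds the methylsulfonyl group. The product contains a new five-membered ring.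

The step drawn here, read from left to right, is a 1,3-dipolar cycloaddition of a nitrile imine to a cyano group.

So let us ask three plain questions. How high is the saddle point above the complex? How does that number move with the kind of energy? And how does it move with the level and the medium?

We need a reference before any number means anything, so take the setting, unless another is named: electronic energy, ωB97M-V/def2-TZVP//B3LYP-D3(BJ)/def2-SVP, the gas phase, with a barrier measured from the complex of the two partners. The calculation places the saddle point at a barrier of 3.7 kcal/mol at ωB97M-V/def2-TZVP//B3LYP-D3(BJ)/def2-SVP in the gas phase, in electronic energy, above the complex of the two partners.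

Now climb the ladder of energy kinds. The next rung is a barrier of 4.0 kcal/mol at ωB97M-V/def2-TZVP//B3LYP-D3(BJ)/def2-SVP in the gas phase, in electronic energy with zero-point energy, above the complex of the two partners. Then comes a barrier of 3.1 kcal/mol at ωB97M-V/def2-TZVP//B3LYP-D3(BJ)/def2-SVP in the gas phase, in enthalpy, above the complex of the two partners. With free energy the ladder reaches a barrier of 6.1 kcal/mol at ωB97M-V/def2-TZVP//B3LYP-D3(BJ)/def2-SVP in the gas phase, in free energy (harmonic, 1 atm), above the complex of the two partners. Treating the low modes differently brings us to a barrier of 5.3 kcal/mol at ωB97M-V/def2-TZVP//B3LYP-D3(BJ)/def2-SVP in the gas phase, in free energy (low modes after Grimme, 1 atm), above the complex of the two partners.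

One term remains to be defined. The standard state fixes the reference concentration of each dissolved species to which a free energy refers. Switching to that reference, the treatment with adjusted low modes stands at a barrier of 5.3 kcal/mol at ωB97M-V/def2-TZVP//B3LYP-D3(BJ)/def2-SVP in the gas phase, in free energy (low modes after Grimme, 1 M), above the complex of the two partners.

Next, go back to electronic energy, keep the geometries, and change the level. Side by side, the barrier in electronic energy above the complex of the two partners in the gas phase, always with the saddle point and the minima on both sides as optimised at B3LYP-D3(BJ)/def2-SVP, comes to 2.9 kcal/mol at B3LYP-D3(BJ)/def2-SVP, 1.7 kcal/mol at B3LYP-D3(BJ)/6-31G(d), 4.3 kcal/mol at M06-2X/6-311+G(d,p), 2.3 kcal/mol at PBE0-D3(BJ)/def2-SVP and 3.7 kcal/mol at ωB97M-V/def2-TZVP.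

The surrounding continuum comes last. At B3LYP-D3(BJ)/def2-SVP, in electronic energy, the SMD (solvation model based on density) continuum model of acetonitrile in place of the gas phase moves the barrier, counted from the complex of the two partners, by 0.3 kcal/mol: the two values count as about the same. The other solvent gets the same model. At B3LYP-D3(BJ)/def2-SVP, in electronic energy, the SMD (solvation model based on density) continuum model of toluene in place of the gas phase moves the barrier, counted from the complex of the two partners, by 0.1 kcal/mol: the two values count as about the same.

Now look at where the path ends. The step has a -88.0 kcal/mol reaction energy at B3LYP-D3(BJ)/def2-SVP in the gas phase, in electronic energy, between the minima at the two ends of the path. The path shows a -94.0 kcal/mol reaction energy at ωB97M-V/def2-TZVP//B3LYP-D3(BJ)/def2-SVP in the gas phase, in electronic energy, between the minima at the two ends of the path.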